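`CC[N+:2](=[CH2:4])[O-:8].N#C[C:9](C#N)=[CH2:7]`

Notes to self, structures as drawn. On the one side, N2 bears an ethyl group and sits between two reacting atoms: C4, a methylene end double-bonded to N2, and O8, single-bonded to N2. N2 carries a formal plus charge and O8 a formal minus charge. On the other side, C9 bears two cyano groups and is double-bonded to C7, a methylene end. C7 bears hydrogens alone. Reaction as drawn: `CC[N+:2](=[CH2:4])[O-:8].N#C[C:9](C#N)=[CH2:7]>>CC[N:2]1[CH2:4][CH2:7][C:9](C#N)(C#N)[O:8]1`. As drawn, from left to right, this step is a 1,3-dipolar cycloaddition of a nitrone to an alkene.

The nitrone `[CH2:4]=[N+:2]([O-:8])CC` brings three reacting atoms in a row: C4, N2 and O8. The alkene `[CH2:7]=[C:9](C#N)C#N` brings two: C7 and C9. Two bonds form, and each joins one partner to the other. C4-C7 forms between the two methylene ends. O8-C9 forms between the oxygen and the carbon with the cyano groups. C4-N2 drops to a single bond. C7-C9 drops to a single bond. N2-O8 is drawn as a single bond on both sides of the arrow. The formal charges on N2 and O8 are gone from the drawn product. At the saddle point the reacting atoms form a ring of five atoms: C4, C7, C9, O8 and N2.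

Nothing leaves in this step: every atom of both partners ends up in one molecule, and no bond to hydrogen changes. The ethyl group and both cyano groups pass through as drawn. What is new in `CC[N:2]1[CH2:4][CH2:7][C:9](C#N)(C#N)[O:8]1` is a saturated ring of five atoms, with its one nitrogen and its one oxygen bonded to each other. C9 now bears O8, C7 and both cyano groups. C4 and C7 are now methylene groups linked to each other. N2 bears the ethyl group, C4 and O8.

Gas phase, electronic energies, barriers from the complex of the two partners; the geometries come from B3LYP-D3(BJ)/def2-SVP. Counted from the separated molecules this step's barrier at B3LYP-D3(BJ)/def2-SVP is negative, -3.0 kcal/mol: the two first bind to a complex 9.2 kcal/mol below them, and the saddle point still lies below where they started; so the barriers here count from that complex. The depth of the complex is no sharp number here: in a double-zeta basis close partners borrow each other's basis functions, and that lowers both the complex and the transition state by a few kcal/mol against the separated molecules. Between B3LYP-D3(BJ)/def2-SVP and B3LYP-D3(BJ)/def2-TZVP this step's barrier moves by +2.6 kcal/mol: from 6.2 kcal/mol to 8.8 kcal/mol. Of its class 386 steps are computed alike: for them that move has a median of +2.5 kcal/mol, and eight of ten lie between +1.7 kcal/mol and +3.1 kcal/mol: this step lies inside that span. In eight of ten or more of these steps the class's median, added to the barrier at B3LYP-D3(BJ)/def2-SVP, gave the barrier at B3LYP-D3(BJ)/def2-TZVP to within 0.8 kcal/mol: on a next step of the class computed alike allow for that much. For this step the sum is 8.7 kcal/mol and the barrier at B3LYP-D3(BJ)/def2-TZVP 8.8 kcal/mol: 0.1 kcal/mol apart, within the allowance; with nothing added the two barriers lie 2.6 kcal/mol apart; this step is itself among the 386 steps counted.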